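Bonds to make and break, named by their labels, come straight off the drawing: `CN1[CH2:5][CH:9]=[C:1](c2ccc([N+](=O)[O-])cc2)[CH2:8]1>>Cn1[cH:5][cH:9][c:1](-c2ccc([N+](=O)[O-])cc2)[cH:8]1.[H][H]`. The step drawn here, read from left to right, is a loss of dihydrogen from a five-membered ring (a 1,4-elimination across the ring). H5-H8 is the one bond that forms, and H5-C5 and C8-H8 are the two that break. The left side is one molecule, `CN1[CH2:5][CH:9]=[C:1](c2ccc([N+](=O)[O-])cc2)[CH2:8]1`, a five-membered ring of one nitrogen and four carbons, a dihydropyrrole carrying a methyl group on that nitrogen. The right side is two molecules: `Cn1[cH:5][cH:9][c:1](-c2ccc([N+](=O)[O-])cc2)[cH:8]1`, a pyrrole, and `[H][H]`, dihydrogen. C5 and C8 are the ring's two methylene carbons, each holding two hydrogens as drawn. H5 comes from the pair on C5, H8 from the pair on C8, and each carbon ends with a single hydrogen. The para-nitrophenyl group stands on C1, and C9 carries one hydrogen; these two carbons share the five-membered ring's double bond on the left side. C5 and C8 are separated by the nitrogen on one path round the ring and by C9 and C1 on the other. On the right, drawn with localised double bonds, C9-C1 drops to a single bond, while C5-C9 rises to a double bond and C1-C8 rises to a double bond.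

The level is B3LYP-D3(BJ)/def2-SVP in the gas phase, for geometries and harmonic frequencies too; the class is one in which one molecule becomes two; a reaction energy here is the product side's energy less the reactant side's, taken between the separate, relaxed molecules of the two sides; free energies are for ideal gases at 298.15 K, each species at 1 atm. In electronic energy the reaction energy is 3.4 kcal/mol, in free energy -11.6 kcal/mol: this step's correction comes to -15.0 kcal/mol. The entropy term alone comes to -9.3 kcal/mol: two molecules move and turn freely where one did, and what was vibration is now free motion; zero-point energy and thermal enthalpy make up the other -5.7 kcal/mol of the correction. Over 8,144 computed steps of every class in which one molecule becomes two (up to 24 non-hydrogen atoms), the median correction is -15.1 kcal/mol, four in five from -17.1 kcal/mol to -13.3 kcal/mol; so a step of no known class is estimated by its electronic reaction energy less 15.1 kcal/mol, with 2.0 kcal/mol as the margin. The margin is too narrow for some kinds of splitting, though, which take off about 18 kcal/mol. The 210 steps counted for this class have their median correction at -14.7 kcal/mol, and four in five of the corrections lie between -15.8 kcal/mol and -14.0 kcal/mol; this step's own correction lies inside that range. For a further step of the class: take 14.7 kcal/mol off its electronic reaction energy to obtain the one in free energy; margin 1.1 kcal/mol, that range's farthest reach from its median; neither margin says how accurate a reaction energy is at this level: each measures the spread of the correction. On this step the coarser rule gives -11.7 kcal/mol against -11.6 kcal/mol computed: 0.1 kcal/mol apart, inside the coarser rule's margin of 2.0 kcal/mol. By the class's median, 3.4 kcal/mol less 14.7 kcal/mol, the estimate for this step is -11.3 kcal/mol: a gap of 0.3 kcal/mol to the computed -11.6 kcal/mol, inside the class's margin of 1.1 kcal/mol; on this step the rule by the count of molecules is the closer of the two.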